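Start with the groups that sit on the reacting atoms, and read them off the drawing: `N[CH:8]=[O:1].C[CH2:3]OCO>>C[CH:3](OCO)[CH:8](N)[OH:1]`. Steps of two public data sets, computed anew, with the same pattern of forming, breaking and order-changing bonds between the same elements make up its class.

What are the two molecules? On the left stands formamide, `N[CH:8]=[O:1]`, and beside it ethoxymethanol, `CCOCO`. In formamide, C8 carries the amino group, its own hydrogen and O1, joined through a double bond. An amino group and a double-bonded oxygen on the same carbon make this molecule an amide. O1 is bonded to C8 alone and carries no hydrogen.

And the partner? In ethoxymethanol, C3 is the methylene carbon of the ethyl part. It carries a methyl group, an oxygen, H3 and one further hydrogen. That oxygen leads on through a second methylene carbon to a hydroxyl group, and together these atoms make up a hydroxymethoxy chain on C3. The hydrogen of that hydroxyl group is a different one from H3: the hydrogen that changes partner here stands on carbon.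

Which bonds change? C3-H3 breaks. Where does H3 go? To O1, and O1-H3 forms as a new bond. What does C3 bond to in its place? To C8: C8-C3 forms, a new carbon-carbon bond. C8-O1 drops to a single bond. At the saddle point, the reacting atoms C3, H3, O1 and C8 form a ring of four atoms.

What is new in the product, `C[CH:3](OCO)[CH:8](N)[OH:1]`? C3 now bears C8 where H3 stood, and C8 bears C3 and a hydroxyl group made of O1 and the former H3.

Both barriers are electronic energies in the gas phase, counted from the separated molecules, on geometries from B3LYP-D3(BJ)/def2-SVP. 78.2 kcal/mol at B3LYP/def2-SVP, 71.9 kcal/mol at B3LYP-D3(BJ)/def2-SVP: this step's barrier moves by -6.3 kcal/mol between the two. The 89 steps of its class computed alike show -4.8 kcal/mol in the median for that change, eight of ten between -6.6 kcal/mol and -3.8 kcal/mol: this step lies inside that span. What to allow for on a next step of this class computed alike: 1.8 kcal/mol around the barrier at B3LYP/def2-SVP with the class's median added, as in eight of ten or more of these steps. For this step the sum is 73.4 kcal/mol and the barrier at B3LYP-D3(BJ)/def2-SVP 71.9 kcal/mol: 1.5 kcal/mol apart, within the allowance; with nothing added the two barriers lie 6.3 kcal/mol apart; this step is one of the 89 steps counted.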